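Look at the two molecules as drawn before anything else. One partner is `C/[CH:4]=[CH:3]\N`: C4 carries a methyl group, C3 carries an amino group, and the two carbons share a double bond. The other is `C=[CH:1][NH2:2]`: C1 is one end of a vinyl group and holds the amino nitrogen N2. The product is `C=[CH:1][CH:4](C)[CH:3](N)[NH2:2]`. What has to happen? C4-C1 forms, C3-N2 forms, N2-C1 breaks, and C3-C4 drops to a single bond. The vinyl double bond at C1 is drawn the same on both sides. The reacting atoms make a ring of four atoms at the transition state. No hydrogen changes its place, and C3 ends up bearing two amino groups.

What would you expect from these drawings alone? A forecaster who saw only the structures reasoned that the amino group on C3 should make C4 the carbon that reaches out. It reasoned that C4 would therefore bond to C1 at the start, and that C3 would then take on cationic character supported by its own amino group. Only then, the forecaster thought, would N2 swing across to C3 while being released from C1. The forecaster concluded that the saddle point should lie toward the product side, with the nitrogen transfer still unfinished there. It pictured a path that would pass through two recognisable stages over one saddle. As to height, the forecaster argued that a four-atom exchange with a bond to nitrogen to be given up should cost a great deal.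

Now walk along the computed path with me. Two conventions come with us. For the energies, unless something else is named, an energy here is an electronic energy at B3LYP-D3(BJ)/def2-SVP in the gas phase, and a barrier is counted from the complex of the two partners. For the bonds, bond orders are Wiberg bond orders in the IAO basis and charges are IAO charges.

Where do the atoms stand a quarter of the way in? Keep your eye on the two carbons and on the nitrogen: at 25% of the stretch of the path in which the bonds change the electronic energy at B3LYP-D3(BJ)/def2-SVP in the gas phase is 43.0 kcal/mol above the complex of the two partners, with C4-C1 at 2.03 Å (bond order 0.32), C3-N2 at 2.38 Å (0.07), N2-C1 at 1.46 Å (1.00).

Next, watch the distance from N2 to C3 and the bond that N2 still has to C1. Where is the top? The calculation finds that the transition state comes at 58% of the stretch of the path in which the bonds change. Look at all three bonds there: at 58% of the stretch of the path in which the bonds change the electronic energy at B3LYP-D3(BJ)/def2-SVP in the gas phase is 62.5 kcal/mol above the complex of the two partners, with C4-C1 at 1.66 Å (bond order 0.80), C3-N2 at 1.91 Å (0.51), N2-C1 at 1.54 Å (0.85).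

Do the bonds change one by one? On the sequence, the blind forecast that C4-C1 would change before C3-N2 along the path holds: along the path C3-N2 lags behind C4-C1. The bond that has to go is placed by the same analysis: along the path N2-C1 lags behind C3-N2.

And the position of the saddle point? The blind forecast that the transition state would be late does not hold: judged by how far the bond changes have come, the transition state is central. Concerning the shape of the path, the forecast that the path would run in two stages does not hold: the path has a single stage.

How high is the top, then? The path's own summit corresponds to a barrier in electronic energy above the complex of the two partners at B3LYP-D3(BJ)/def2-SVP in the gas phase that comes to 62.5 kcal/mol. A single-point energy on the same geometries yields a barrier in electronic energy above the complex of the two partners at ωB97M-V/def2-TZVP//B3LYP-D3(BJ)/def2-SVP in the gas phase that comes to 63.3 kcal/mol. For the height itself, the blind forecast of 58.0 kcal/mol for the barrier in electronic energy above the complex of the two partners at B3LYP-D3(BJ)/def2-SVP in the gas phase was 4.5 kcal/mol too low.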